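Let us start with what the forecaster could see: the drawn structures, the bonds that change, the level, the medium and what was asked. It could see no number from the calculation, and we should keep that in mind as we go through the step on the board.

We write the step out: `CO[C:3]1=[C:5](c2ccncc2)[CH2:6][C:4](=O)[O:7][CH2:2]1>>CO[C:3]([C:5](c1ccncc1)=[CH2:6])=[CH2:2].O=[C:4]=[O:7]`. As drawn, from left to right, this step is a retro-hetero-Diels-Alder loss of carbon dioxide from a 3,6-dihydro-2-pyranone to a diene.

Let us read the drawing slowly. The reactant has a six-membered ring with one oxygen in it. Going round from the ring oxygen O7, we meet the carbonyl carbon C4, the methylene C6, then C5 with its pyridyl ring, then C3 with its methoxy group, and finally the methylene C2, which is joined to O7. C3 and C5 share the ring double bond. Two bonds break, C6-C4 and C2-O7. C4 leaves with both of its oxygens as `O=[C:4]=[O:7]`, and the carbons C2, C3, C5 and C6 remain as the diene `[CH2:2]=[C:3](OC)[C:5](=[CH2:6])c1ccncc1`. In the drawing, C6-C5 rises to a double bond, C3-C2 rises to a double bond, O7-C4 rises to a double bond and C5-C3 drops to a single bond.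

The forecaster reasoned that the electrons would move round the ring in one pericyclic event, with no ions or radicals. The forecaster argued that the barrier would be set by the cost of stretching the two ring bonds, weighed against the gain of the new pi bonds and of carbon dioxide. The methoxy group on C3 should donate into C2 as C2-O7 lengthens. The pyridyl ring on C5 should stabilise negative character at C6 as C6-C4 loosens. Both effects should ease the climb relative to the parent ring, but the forecaster argued that two strong bonds would still have to be paid for before the new pi system was complete. It guessed a figure for the barrier from that balance. The transition state should sit roughly midway along the path. The forecaster expected C2-O7 to be stretched less than C6-C4 at that point, since carbon-carbon rupture should need more stretching before the bond is well broken.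

Now we ask how high the climb is. What follows is electronic energy at ωB97M-V/def2-TZVP on geometries from B3LYP-D3(BJ)/def2-SVP in the gas phase wherever nothing else is named, with each barrier counted from the minimum at the reactant end of the path. The calculation arrives at a barrier of 43.8 kcal/mol in electronic energy above the minimum at the reactant end of the path at ωB97M-V/def2-TZVP//B3LYP-D3(BJ)/def2-SVP in the gas phase. The blind forecast of 38.0 kcal/mol for the barrier in electronic energy above the minimum at the reactant end of the path at ωB97M-V/def2-TZVP//B3LYP-D3(BJ)/def2-SVP in the gas phase came out 5.8 kcal/mol too low. Across the whole step we have a reaction energy of -6.8 kcal/mol in electronic energy between the minima at the two ends of the path at ωB97M-V/def2-TZVP//B3LYP-D3(BJ)/def2-SVP in the gas phase.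

Next we take the two breaking bonds in turn. For the carbon-carbon bond we start from C6-C4 measuring 1.52 Å at the reactant end of the path and arrive at C6-C4 measuring 1.69 Å at the transition state. The forecast of 2.25 Å for C6-C4 came out 0.56 Å too long. For the carbon-oxygen bond we start from C2-O7 measuring 1.42 Å at the reactant end of the path and arrive at C2-O7 measuring 2.20 Å at the transition state. The forecast of 2.10 Å for C2-O7 came out 0.10 Å too short, which counts as a hit. But the guess that C2-O7 would be stretched less than C6-C4 did not hold.

From lengths we turn to the bonding. Bond orders are Wiberg bond orders in the IAO basis and charges are IAO charges, at B3LYP-D3(BJ)/def2-SVP. The optimised structure has C6-C4 with a bond order of 0.70 at the transition state and C2-O7 with a bond order of 0.29. Round the ring it has C6-C5 with a bond order of 1.20, C3-C2 with a bond order of 1.43 and O7-C4 with a bond order of 1.48. Beside them stands C5-C3 with a bond order of 1.31. At the oxygen end of the breaking carbon-oxygen bond we have a charge of -0.33 e on O7 at the reactant end of the path and a charge of -0.44 e on O7 at the transition state. At its carbon end we have a charge of -0.07 e on C2 at the reactant end of the path and a charge of -0.17 e on C2 at the transition state.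

Where on the path does this structure stand? Along the path the bonds change in one stage. C6-C4 has covered 27% of the way to its product bond order at the transition state, and C2-O7 has covered 70% of the way to its product bond order. At the transition state, C2-O7 is further along than C6-C4. The two breaking bonds have made 49% of their change in bond order on average at the transition state. The blind forecast that the transition state would be central holds: this is a central transition state.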